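`COC/[CH:3]=[CH:9]/[CH2:1][O:6][C:5](N(C)C)=[CH2:2]`

Two bonds carry the step: C2-C3 forms and O6-C1 breaks. In the reactant `COC/[CH:3]=[CH:9]/[CH2:1][O:6][C:5](N(C)C)=[CH2:2]` the oxygen O6 links the methylene C1 to C5, and C5 bears the dimethylamino group and the terminal methylene C2. C1 is joined to C9, and C9 is doubly bonded to C3, which holds the methoxymethyl group. The chain C2, C5, O6, C1, C9, C3 therefore brings its two ends within reach of each other. In the product `COC[C@H:3]([CH2:2][C:5](N(C)C)=[O:6])[CH:9]=[CH2:1]` C5-O6 rises to a double bond, C1-C9 rises to a double bond, C2-C5 drops to a single bond and C9-C3 drops to a single bond, so that an amide and a terminal vinyl group result and C3 becomes a stereocentre. At the saddle point the reacting atoms form a ring of six atoms in a chair shape. The saddle point and the minima on both sides were optimised at B3LYP-D3(BJ)/def2-SVP; every other level enters as a single point on those geometries. How high is the barrier, and how does its value depend on the level named with it? As the convention, what follows is electronic energy at B3LYP-D3(BJ)/def2-SVP in the gas phase wherever nothing else is named, with each barrier counted from the reactant at its lowest located minimum. The dispersion term comes as a matter of its own: at B3LYP-D3(BJ)/def2-SVP, in electronic energy, the D3(BJ) dispersion term lowers the barrier, counted from the reactant at its lowest located minimum, by 4.2 kcal/mol. With the other basis set, set against B3LYP-D3(BJ)/def2-SVP, B3LYP-D3(BJ)/6-31G(d)//B3LYP-D3(BJ)/def2-SVP lowers the barrier, counted from the reactant at its lowest located minimum, by 2.5 kcal/mol, both in electronic energy in the gas phase. Turning to the next level, set against B3LYP-D3(BJ)/def2-SVP, M06-2X/6-311+G(d,p)//B3LYP-D3(BJ)/def2-SVP raises the barrier, counted from the reactant at its lowest located minimum, by 4.5 kcal/mol, both in electronic energy in the gas phase. With the triple-zeta basis set, set against B3LYP-D3(BJ)/def2-SVP, M06-2X/def2-TZVP//B3LYP-D3(BJ)/def2-SVP raises the barrier, counted from the reactant at its lowest located minimum, by 5.9 kcal/mol, both in electronic energy in the gas phase. For the remaining level, set against B3LYP-D3(BJ)/def2-SVP, ωB97X-D/def2-TZVP//B3LYP-D3(BJ)/def2-SVP raises the barrier, counted from the reactant at its lowest located minimum, by 5.0 kcal/mol, both in electronic energy in the gas phase. What, then, are the barriers themselves? Level by level, the barrier in electronic energy above the reactant at its lowest located minimum in the gas phase, always with the saddle point and the minima on both sides as optimised at B3LYP-D3(BJ)/def2-SVP, comes to 20.3 kcal/mol at B3LYP-D3(BJ)/def2-SVP, 24.6 kcal/mol at B3LYP/def2-SVP, 17.9 kcal/mol at B3LYP-D3(BJ)/6-31G(d), 24.8 kcal/mol at M06-2X/6-311+G(d,p), 26.3 kcal/mol at M06-2X/def2-TZVP and 25.3 kcal/mol at ωB97X-D/def2-TZVP.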